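Student: How high is the barrier for closing `C=CC=C=N` to the four-membered ring `[H]/N=C1\C=CC1`, and what does the saddle point look like?

Tutor: Let me begin with what a forecaster made of the drawings alone. The forecaster thought at once of a ring closure in which the end carbon of the vinyl group swings round to the middle carbon of the cumulene. It reasoned that this middle carbon should be open to attack and that the vinyl end could reach it at an acceptable cost in distortion. The forecaster argued that the small ring would be costly to make, so the closure should not release much energy. From that the forecaster concluded that the transition state would lie in the middle of the path, with the new bond partly made and still long. The forecaster judged that the plain carbon chain carries nothing that would ease the climb. It thought that the main cost would be twisting the end carbons out of conjugation until they come within bonding distance. The forecaster assumed that the cumulene should make the closed form accessible, so the barrier was expected to lie below that of a typical cyclobutene opening.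

Now the structures themselves, in the labelled form `N=[C:2]=[CH:5][CH:3]=[CH2:4]>>[H]/N=[C:2]1\[CH:5]=[CH:3][CH2:4]1`. C4-C2 forms, and that closes the ring. In the drawings C5-C2 drops to a single bond, C5-C3 rises to a double bond, and C3-C4 drops to a single bond. The nitrogen keeps its double bond to C2 on both sides of the arrow. The reacting atoms C2, C5, C3 and C4 form a ring of four atoms at the transition state, and the path has a single stage.

The geometry comes next. The optimised saddle point has C4-C2 at 2.11 Å at the transition state. On this distance, the forecast of 2.15 Å for C4-C2 is 0.04 Å longer than the calculated value and counts as a hit. For reference, the closed ring shows C4-C2 at 1.55 Å at the product end of the path.

How far have the bonds come at that point? A word on definitions is needed here: bond orders are Wiberg bond orders in the IAO basis and charges are IAO charges, at B3LYP-D3(BJ)/def2-SVP. The new bond carries a bond order of 0.48 for C4-C2 at the transition state. The three bonds of the chain stand at a bond order of 1.36 for C5-C2, a bond order of 1.47 for C5-C3 and a bond order of 1.38 for C3-C4. By this measure C4-C2 has covered 46% of the way to its product bond order. As to where the saddle point lies on the path, the blind forecast that the transition state would be central holds: this is a central transition state.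

The two carbons that join can also be followed by their charges. C2 has a charge of 0.22 e on C2 at the reactant end of the path and a charge of 0.21 e on C2 at the transition state. C4 has a charge of -0.31 e on C4 at the reactant end of the path and a charge of -0.32 e on C4 at the transition state.

Finally the energies, your actual question. The convention is this: barriers are counted from the minimum at the reactant end of the path; unless something else is named they are given in electronic energy, in the gas phase, at ωB97M-V/def2-TZVP//B3LYP-D3(BJ)/def2-SVP. Between open chain and ring the calculation finds a reaction energy of -0.6 kcal/mol in electronic energy between the minima at the two ends of the path at ωB97M-V/def2-TZVP//B3LYP-D3(BJ)/def2-SVP in the gas phase. For the climb, two other functionals serve as a check. One yields a barrier in electronic energy above the minimum at the reactant end of the path at B3LYP-D3(BJ)/def2-SVP in the gas phase that comes to 36.3 kcal/mol. The other yields a barrier in electronic energy above the minimum at the reactant end of the path at M06-2X/def2-TZVP//B3LYP-D3(BJ)/def2-SVP in the gas phase that comes to 37.4 kcal/mol. The reference method arrives at a barrier in electronic energy above the minimum at the reactant end of the path at ωB97M-V/def2-TZVP//B3LYP-D3(BJ)/def2-SVP in the gas phase that comes to 36.2 kcal/mol. The blind forecast of 27.0 kcal/mol for the barrier in electronic energy above the minimum at the reactant end of the path at ωB97M-V/def2-TZVP//B3LYP-D3(BJ)/def2-SVP in the gas phase lies 9.2 kcal/mol under the calculated value.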